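Let us begin with what the forecaster has on the board: the two structures, the bonds that change, the level and the medium. It has no number of the calculation in front of it. We write the step out: `C[Si:6](C)(C)[N:5](CC#N)[CH:9]=[O:2]>>C[Si:6](C)(C)[O:2]/[CH:9]=[N:5]/CC#N`. The step drawn here, read from left to right, is a 1,3-shift of a silyl group from nitrogen to oxygen.

Now we read the drawing. Si6 carries three methyl groups. On the left it is bonded to N5, and N5 also bears a cyanomethyl group and the formyl carbon C9, which is double-bonded to O2. On the right, Si6 sits on O2, and C9 is double-bonded to N5. So Si6-O2 forms and Si6-N5 breaks. Along the way, N5-C9 rises to a double bond and C9-O2 drops to a single bond.

What should a person with only this drawing make of it? The forecaster pictured silicon expanding its coordination at the saddle point. The forecaster mistakenly placed N5 and O2 in the two apical positions, with the three methyl groups in the equatorial plane, although both atoms are bonded to C9 and so cannot lie on opposite sides of silicon. The forecaster argued that the cyanomethyl group should weaken the donation from nitrogen to silicon and make Si6-N5 easier to stretch. The forecaster reasoned that the step would have to pass through a tight ring, and that the ability of silicon to expand its coordination would assist it. The forecaster weighed these points and guessed a figure for the barrier.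

The shape of the saddle point came next in that reasoning. The forecaster assumed comparable strengths for the bonds from silicon to nitrogen and to oxygen, probably mistakenly, since the bond to oxygen is as a rule markedly stronger, and on that premise expected the two ends of the step to lie close in energy. The transition state should then be central, with both bonds stretched well past their normal lengths and nearly equal. The forecaster expected Si6-N5 to be slightly the longer of the two.

We turn to the calculation and ask how high the climb is. For everything that follows on energy, barriers are counted from the minimum at the reactant end of the path; unless something else is named they are given in free energy (low modes after Grimme, 1 M), in the gas phase, at ωB97M-V/def2-TZVP//B3LYP-D3(BJ)/def2-SVP. Walking along the reaction coordinate, the path has a single stage. The calculation gives a barrier in free energy (low modes after Grimme, 1 M) above the minimum at the reactant end of the path at ωB97M-V/def2-TZVP//B3LYP-D3(BJ)/def2-SVP in the gas phase that comes to 19.9 kcal/mol. The blind forecast of 27.0 kcal/mol for the barrier in free energy (low modes after Grimme, 1 M) above the minimum at the reactant end of the path at ωB97M-V/def2-TZVP//B3LYP-D3(BJ)/def2-SVP in the gas phase was 7.1 kcal/mol too high.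

Next we go to the geometry, taking the bond that breaks. On the board we put an Si6-N5 distance of 1.82 Å at the reactant end of the path and, beside it, an Si6-N5 distance of 2.11 Å at the transition state. The forecast of 2.05 Å for Si6-N5 was 0.06 Å too short, which counts as a hit.

For the bond that forms, the computed path has an Si6-O2 distance of 1.74 Å at the product end of the path and an Si6-O2 distance of 2.02 Å at the transition state. The forecast of 2.00 Å for Si6-O2 was 0.02 Å too short, which counts as a hit.

How is the electron count shared out along the way? Here the bond orders are of Wiberg's kind, in the IAO basis and the charges are IAO charges, at B3LYP-D3(BJ)/def2-SVP. We list Si6 with a charge of 1.19 e at the reactant end of the path and Si6 with a charge of 1.21 e at the transition state. Beneath that we add N5 with a charge of -0.43 e at the reactant end of the path and N5 with a charge of -0.37 e at the transition state. The oxygen line of our list has O2 with a charge of -0.46 e at the reactant end of the path and O2 with a charge of -0.50 e at the transition state.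

Last, we ask how far the bonds have come at the saddle point. The two bonds to silicon show a bond order of 0.39 for Si6-O2 and a bond order of 0.41 for Si6-N5. Around C9 we write a bond order of 1.54 for N5-C9 and a bond order of 1.38 for C9-O2. Si6-O2 has covered 56% of the way to its product bond order. Si6-N5 has covered 45% of the way to its product bond order. The two forming and breaking bonds have made 51% of their change in bond order on average. The blind forecast that the transition state would be central holds: the saddle point is central.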